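`C[C:2](F)=[CH2:7].C[C:6](=[O:5])[O:10][OH:3]`

Look at this one with me. What sits on the reacting atoms? On one side you have an alkene: its carbon C2 carries a fluorine and a methyl group, and its other carbon, C7, is a methylene end. On the other side you have a peroxy acid: C6 carries a methyl group, the doubly bonded oxygen O5 and the singly bonded oxygen O10, and O10 is bonded to O3, which holds the hydrogen H3.

Here is the reaction as drawn: `C[C:2](F)=[CH2:7].C[C:6](=[O:5])[O:10][OH:3]>>C[C@@:2]1(F)[CH2:7][O:3]1.C[C:6]([OH:5])=[O:10]`

Now go through the two sides atom by atom, and begin with O3. On the left it is bonded to O10 and H3. On the right it is bonded to C2 and C7, in a three-membered ring. So C7-O3 and C2-O3 form, while O3-H3 and O3-O10 break.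

What becomes of the carbon-carbon double bond? C7-C2 drops to a single bond, and C2 ends up with four different groups on it: fluorine, methyl, C7 and O3.

And where does H3 go? It stays with the acid fragment, on the other oxygen: H3-O5 forms, at the atom that was doubly bonded to C6. C6-O5 drops to a single bond, and O10-C6 rises to a double bond. The two oxygens on C6 have traded roles: O5 holds the hydrogen, and O10 is the doubly bonded one. What remains of the peroxy acid is a carboxylic acid. The fluorine and both methyl groups are carried through unchanged. All of these changes belong to a single step.

Each number in a solvent rests on single points at the gas-phase geometries, in electronic energy at B3LYP-D3(BJ)/def2-SVP, and is set against the gas phase; the barrier is counted from the complex of the two partners; up to 0.5 kcal/mol counts as about the same.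

For this step the calculation finds a barrier of 19.8 kcal/mol in the gas phase.

The conductor-like model lowers the barrier by 3.8 kcal/mol in acetonitrile and lowers it by 2.0 kcal/mol in toluene.

SMD lowers the barrier by 2.8 kcal/mol in acetonitrile and lowers it by 1.4 kcal/mol in toluene.

For acetonitrile SMD leaves the barrier 1.0 kcal/mol above the conductor-like model's, the larger of the two gaps between the models.

The charges are IAO charges.

The named atoms are C2 and C7 of the alkene and C6, O5, O10, O3 and H3 of the peroxy acid: at them C7-O3, C2-O3 and H3-O5 form, O3-H3 and O3-O10 break, C7-C2 and C6-O5 drop to a single bond, and O10-C6 rises to a double bond.

Signs aside, the named atoms bear 0.26 e more charge at the transition state than at the reactant end of the path.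

Of every 100 steps computed alike whose named atoms bear over 0.10 e more charge, signs aside, at the transition state, acetonitrile in the conductor-like model lowers the barrier in 64, leaves it about the same in 20 and raises it in 16: this step is one of the 64 with the lower barrier; in SMD acetonitrile lowers this step's barrier.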